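Notes for later, on the step `COC(=O)[N+:5](=[O:7])[O-:8].COC(=O)[CH:6]=[CH2:1]>>COC(=O)[N:5]1[O:7][CH2:1][C@H:6](C(=O)OC)[O:8]1`.

Start with the drawing. In `COC(=O)[N+:5](=[O:7])[O-:8]` the nitrogen N5 carries three things: an ester group, joined through its carbonyl carbon, and the two oxygens O7 and O8. As drawn, N5 has a formal plus charge, O7 is double-bonded to it, and O8 is singly bonded with a formal minus charge. In `[CH2:1]=[CH:6]C(=O)OC` the double bond runs between C6, which bears an ester group and one hydrogen, and C1, a plain methylene end.

Now the other side of the arrow, `COC(=O)[C@H:6]1[CH2:1][O:7][N:5](C(=O)OC)[O:8]1`. Two bonds form, O7-C1 and O8-C6. So each carbon of the alkene takes one oxygen: the methylene carbon goes with O7, and the ester-bearing carbon goes with O8. O7-N5 drops to a single bond, and C1-C6 drops to a single bond. The drawn product has a ring of five atoms, N5, O7, C1, C6 and O8, with an ester group on N5 and another on C6. The formal charges of the drawing are gone. The transition state in the calculation is exo and has a carbonyl group s-cis to the reacting double bond beside it, with the reacting atoms forming a ring of five atoms.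

Open questions. Where on the path does the transition state lie? How high is it? Do O7-C1 and O8-C6 change together or one after the other? Is there an intermediate on the way?

Conventions for these notes: what follows is electronic energy at B3LYP-D3(BJ)/def2-SVP in the gas phase wherever nothing else is named, with each barrier counted from the complex of the two partners. Also, the bond orders are of Wiberg's kind, in the IAO basis.

Look at the two atom pairs of the new bonds, O7 with C1 and O8 with C6, near the reactant end of the path. At 1% of the stretch of the path in which the bonds change the electronic energy at B3LYP-D3(BJ)/def2-SVP in the gas phase is 11.1 kcal/mol above the complex of the two partners, with O7-C1 at 2.47 Å (bond order 0.06), O8-C6 at 2.57 Å (0.04).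

Now the same two atom pairs again, at the midpoint of that stretch. At 50% of that stretch the energy is 26.9 kcal/mol, with O7-C1 at 1.91 Å (bond order 0.43), O8-C6 at 2.11 Å (0.33).

Next, the saddle point itself, and where it sits. The transition state comes at 57% of the stretch of the path in which the bonds change, and judged by how far the bond changes have come, the transition state is central.

How high is it? The calculation gives a barrier of 27.6 kcal/mol in electronic energy above the complex of the two partners at B3LYP-D3(BJ)/def2-SVP in the gas phase. Right beside it stands a barrier of 30.4 kcal/mol in electronic energy above the complex of the two partners at ωB97M-V/def2-TZVP//B3LYP-D3(BJ)/def2-SVP in the gas phase.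

Back to the two new bonds and their timing along the path. O7-C1 reaches half of its change at 53% of the stretch of the path in which the bonds change, and O8-C6 reaches half of its change at 62% of that stretch.

As for the overall form of the reaction, the path has a single stage.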